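`C[N+:2](=[CH2:5])[CH2-:4].Fc1c(F)c(F)c(C[C:8]#[CH:1])c(F)c1F`

Two new bonds have to be made, C5-C1 and C4-C8, and the reaction as drawn is `C[N+:2](=[CH2:5])[CH2-:4].Fc1c(F)c(F)c(C[C:8]#[CH:1])c(F)c1F>>C[N:2]1[CH2:5][CH:1]=[C:8](Cc2c(F)c(F)c(F)c(F)c2F)[CH2:4]1`. On the left stands a nitrogen, N2, that carries a methyl group, a double bond to the methylene carbon C5 and a single bond to C4. N2 bears a formal positive charge and C4 a formal negative one. The partner is a terminal alkyne: C1 keeps its hydrogen, and C8 carries a methylene link to a pentafluorophenyl group. C5-N2 drops to a single bond. C1-C8, a triple bond on the left, is a double bond on the right. The ring on the right runs from N2 through C5, C1, C8 and C4 back to N2, with the methyl group still on N2 and the pentafluorophenyl group still on its methylene link at C8. That product holds a five-membered ring and carries no formal charges. The step drawn here, read from left to right, is a 1,3-dipolar cycloaddition of an azomethine ylide to an alkyne.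

The drawing shows where the bonds go and leaves the energy of the journey open. The atoms to watch are C5 with C1, and C4 with C8. What follows is electronic energy at B3LYP-D3(BJ)/def2-SVP in the gas phase, with each barrier counted from the complex of the two partners, wherever nothing else is named. The bond orders are of Wiberg's kind, in the IAO basis. Once 2% of the stretch of the path in which the bonds change lies behind, the electronic energy at B3LYP-D3(BJ)/def2-SVP in the gas phase has come to 1.1 kcal/mol above the complex of the two partners; C5-C1 measures 2.80 Å (bond order 0.08), C4-C8 measures 2.78 Å (0.08).

How high is the summit of the path? The calculation gives a barrier of 1.7 kcal/mol above the complex of the two partners, in electronic energy at B3LYP-D3(BJ)/def2-SVP in the gas phase. Beside it stands a barrier of 2.7 kcal/mol above the complex of the two partners, in electronic energy at ωB97M-V/def2-TZVP//B3LYP-D3(BJ)/def2-SVP in the gas phase.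

Where does the transition state lie on the stretch? The transition state is reached at 22% of the stretch of the path in which the bonds change.

How far have the two forming bonds come at that point? At the transition state the two forming bonds stand, on average, at 15% of their change in bond order; under 40% counts as early and over 60% as late, so it is early; the per cent of the stretch measures something else, the place on the way.

Does either of C5-C1 and C4-C8 stand ahead of the other at the transition state? C5-C1 and C4-C8 are about equally far along at the transition state.

And along the whole path, does C5-C1 change first, or C4-C8, or do the two change at one time? Along the path C5-C1 and C4-C8 change together. The path runs in one stage.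

At which point of the stretch has each of them gone through the middle of its change? C5-C1 has made half of its change by 50% of the stretch of the path in which the bonds change. C4-C8 has made half of its change by 51% of that stretch.

C5-C1 and C4-C8 are again the bonds to read, now at the other end of the stretch. Once 98% of the stretch of the path in which the bonds change lies behind, the electronic energy at B3LYP-D3(BJ)/def2-SVP in the gas phase has come to 66.2 kcal/mol below the complex of the two partners; C5-C1 measures 1.61 Å (bond order 0.97), C4-C8 measures 1.60 Å (0.95). The point at 98% of that stretch is not the path's end: its energy stands 16.3 kcal/mol above the minimum at the product end of the path. The whole step comes with a reaction energy of -82.5 kcal/mol between the minima at the two ends of the path, in electronic energy at B3LYP-D3(BJ)/def2-SVP in the gas phase.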